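Two bonds have to be made in `[CH2:4]=[NH+:5][CH2-:1].C[C:7]#[C:3]C1CCCC1>>C[C:7]1=[C:3](C2CCCC2)[CH2:1][NH:5][CH2:4]1`: C4-C7 and C1-C3. The step drawn here, read from left to right, is a 1,3-dipolar cycloaddition of an azomethine ylide to an alkyne. The ylide `[CH2:4]=[NH+:5][CH2-:1]` is a chain of three heavy atoms, C4, N5 and C1. C4 is a methylene end joined to N5 by a double bond. N5 carries one hydrogen and the formal positive charge. C1 is the other methylene end, joined to N5 by a single bond, and it carries the formal negative charge. The alkyne `C[C:7]#[C:3]C1CCCC1` has its triple bond between C7 and C3, with a methyl group on C7 and a cyclopentyl group on C3. As drawn, C4 of the ylide bonds to C7, the carbon with the methyl group, and C1 bonds to C3, the carbon with the cyclopentyl group. C4-N5 drops to a single bond, and C7-C3, the triple bond of the alkyne, is a double bond in the product. The product `C[C:7]1=[C:3](C2CCCC2)[CH2:1][NH:5][CH2:4]1` is new in its five-membered ring of four carbons and one nitrogen, which holds the C7-C3 double bond, and N5 now bears no formal charge. Harmonic frequencies, geometries and energies all come from B3LYP-D3(BJ)/def2-SVP; ideal gases, 1 atm each, 298.15 K; both barriers are heights above the separated molecules; throughout this class two molecules meet at the saddle point. The Gibbs free energy of activation is the electronic barrier plus the changes in zero-point energy and thermal enthalpy, plus the entropy term, which is minus the temperature times the change in entropy. The electronic barrier of this step, 2.6 kcal/mol, becomes 17.0 kcal/mol in free energy: the correction amounts to +14.4 kcal/mol. By itself the entropy term is +13.5 kcal/mol: two molecules that moved freely are one unit at the saddle point, and that motion is now vibration. Counted over 209 of the class's steps, the correction has a median of +13.2 kcal/mol; the middle four fifths reach from +11.9 kcal/mol to +15.4 kcal/mol; the step told here lies inside that range. Adding 13.2 kcal/mol to the electronic barrier of each of these steps gave the one in free energy to within 2.2 kcal/mol in at least four cases in five: the margin to keep. 2.6 kcal/mol plus 13.2 kcal/mol makes 15.8 kcal/mol; computed: 17.0 kcal/mol; the gap, 1.2 kcal/mol, lies inside the margin.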